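Which bonds change in the step `C[C@H:1](C1CCC1)/[CH:6]=[CH:4]\[CH:7]=[CH2:5]>>C/[C:1](C1CCC1)=[CH:6]/[CH:4]=[CH:7]\[CH3:5]`, and what barrier does the calculation give for it? C1 bears four different groups: H1, a methyl group, a cyclobutyl group and an unsaturated chain that starts at C6, so C1 is a stereocentre as drawn. The chain runs on through C4 and C7 to C5. A double bond joins C6 to C4, a single bond joins C4 to C7, and a second double bond joins C7 to the terminal methylene carbon C5, so the reactant is a conjugated diene with the saturated carbon C1 at one end. The double bond between C6 and C4 is drawn cis, with C1 and C7 on the same side. C6, C4 and C7 each carry one hydrogen, and C5 carries two. The cyclobutane ring has four carbons. The step drawn here, read from left to right, is a [1,5]-sigmatropic hydrogen shift. H1 changes partners: H1-C1 breaks and H1-C5 forms, so one bond breaks and one forms. All four carbon-carbon bonds of the chain change in order. C6-C4 drops to a single bond, and C7-C5 drops to a single bond. C1-C6 rises to a double bond, and C4-C7 rises to a double bond. The product is again a conjugated diene, with a new methyl group at C5, and C1 now bears its methyl group, its cyclobutyl group and a double bond to C6. The double bond between C4 and C7 is drawn cis, with C6 and C5 on the same side, and the one between C1 and C6 has the cyclobutyl group and C4 on the same side. On geometries from B3LYP-D3(BJ)/def2-SVP throughout: electronic energies in the gas phase, with barriers from the reactant at its lowest located minimum. Between B3LYP-D3(BJ)/def2-SVP and B3LYP-D3(BJ)/def2-TZVP this step's barrier moves by +1.6 kcal/mol: from 36.9 kcal/mol to 38.5 kcal/mol. Of its class 502 steps are computed alike: for them that move has a median of +1.4 kcal/mol, and eight of ten lie between +0.7 kcal/mol and +1.9 kcal/mol: this step lies inside that span. The barrier at B3LYP-D3(BJ)/def2-SVP with the class's median added came within 0.7 kcal/mol of the barrier at B3LYP-D3(BJ)/def2-TZVP in eight of ten or more of these steps: allow for as much on a next step of the class. On this step itself 36.9 kcal/mol with the median added gives 38.3 kcal/mol, 0.2 kcal/mol from the 38.5 kcal/mol at B3LYP-D3(BJ)/def2-TZVP: within that allowance.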